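I begin with the drawing: `Clc1nc2c(nc(C#CC3(O)CCCCC3)nc2N)n1C[C:8]#[CH:1].Fc1ccc(C[N:5]=[N+:6]=[N-:9])cc1>>c1cc(F)ccc1C[n:5]1[cH:1][c:8](Cn2c(Cl)nc3c2nc(nc3N)C#CC2(CCCCC2)O)[n:9][n:6]1`. The forecaster thought that neither partner was strongly activated. As drawn, the step is a cycloaddition of an azide to a terminal alkyne that gives the 1,4-triazole. I fix the atoms now. C1 is the terminal alkyne carbon and bears the hydrogen. C8 is the internal alkyne carbon and bears the methylene group. N5 bears the fluorobenzyl group. N9 is the terminal azide nitrogen. C1-N5 forms, and C8-N9 forms.

The forecaster saw the structures, the bonds that change, the method and the questions, but no number. The forecaster reasoned that a methylene group linked the alkyne to the purine ring, so the ring should act on it only by a weak inductive pull. The forecaster assumed that a methylene group insulated the azide from the fluorobenzyl ring as well. The distant fluorine should do almost nothing. The step should behave like a simple alkyl azide adding to a simple alkyl-substituted alkyne. The forecaster argued that the main cost would lie in bending both partners out of their linear shapes. The forecaster reasoned that the large substrate could bind the azide by stacking and dispersion. Only part of that contact should survive at the transition state. The forecaster concluded that this would raise the barrier somewhat.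

Then the lengths. The forecaster reasoned that the terminal carbon C1 could approach more closely, so C1-N5 should be the shorter forming bond. The forecaster judged that C8 would stay farther off with its methylene substituent, so C8-N9 should be the longer one.

I have two questions now. How high does the barrier lie? How long are C1-N5 and C8-N9 at the saddle point?

Both energies and geometries were taken from a neural network potential named OrbMol v2. The potential approximates ωB97M-V/def2-TZVPD. Geometries and energies both include a correction from a small network trained on like steps at the potential's target DFT level. I take the convention plainly: barriers are counted from the complex of the two partners, as gas-phase electronic energy. For the climb, the calculation yields a barrier that comes to 26.1 kcal/mol. The blind forecast of 22.0 kcal/mol for the barrier came out 4.1 kcal/mol too low. A single arrangement and conformer of the partners was followed, and a lower one may exist.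

I commit to that and look at the overall balance. This step has a -68.1 kcal/mol reaction energy from one end of the path to the other.

I need a yardstick for the new bonds. The product supplies it, with C1-N5 of length 1.35 Å at the path's end and C8-N9 measuring 1.36 Å in the path's last minimum.

Now the saddle point itself. Wiberg bond orders and charges were computed with GFN2-xTB. The new bonds show a bond order of 0.28 for C1-N5 in the transition state and a bond order of 0.27 for C8-N9. The alkyne carbons have a bond order of 2.58 for C1-C8. The azide chain has a bond order of 1.46 for N5-N6 and a bond order of 2.09 for N6-N9.

Distances are what remain. The optimised structure has C1-N5 at 2.09 Å at the saddle point. The forecast of 2.13 Å for C1-N5 ended up 0.04 Å too long. Its partner bond comes in with C8-N9 measuring 2.17 Å at the saddle point. The forecast of 2.25 Å for C8-N9 turned out 0.08 Å too long.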